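Start with the drawing: `FC(F)(F)/[CH:9]=[CH:7]/[CH:2]=[CH2:6].C[C:3](C=O)=[CH2:1]>>C[C@:3]1(C=O)[CH2:6][CH:2]=[CH:7][C@H:9](C(F)(F)F)[CH2:1]1`. The diene end C9 carries a trifluoromethyl group and a hydrogen, while C6 at the opposite end of the diene is a bare methylene. On the dienophile `[CH2:1]=[C:3](C)C=O`, C3 bears a methyl group and a formyl group, and C1 is a bare methylene. Two bonds form, C6-C3 and C9-C1, and a six-membered ring closes. In the drawing, C2-C7 rises to a double bond. C6-C2, C7-C9 and C3-C1 each drops to a single bond.

The other member uses the diene `[CH2:6]=[CH:2]/[CH:7]=[CH:9]/OC` with the same dienophile: a methoxy group stands on C9 in place of the trifluoromethyl group. The one change in the structures therefore sits directly on a carbon that gains a bond.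

From these structures the forecaster reasoned that the methoxy group would push electron density into the diene. It expected this to strengthen the diene's interaction with the empty orbital of the aldehyde partner. The forecaster argued that the trifluoromethyl group would do the opposite and would leave an electron-poor diene facing an electron-poor partner. It judged that this mismatch would mean a higher barrier. The forecaster concluded that the methoxy member would have the lower barrier, and it guessed a definite size for the gap.

The level is ωB97M-V/def2-TZVP//B3LYP-D3(BJ)/def2-SVP in the gas phase, the energies are given in electronic energy and a barrier is counted from the separated molecules, unless something else is named. The blind forecast that the methoxy member would have the lower barrier does not hold: the barrier in electronic energy above the separated molecules at ωB97M-V/def2-TZVP//B3LYP-D3(BJ)/def2-SVP in the gas phase for the trifluoromethyl member, 20.3 kcal/mol, is lower than that for the methoxy member, 21.7 kcal/mol. On the size of the gap, the blind forecast of 5.0 kcal/mol for the gap by which the methoxy member would lie below the other, both barriers taken in electronic energy above the separated molecules at ωB97M-V/def2-TZVP//B3LYP-D3(BJ)/def2-SVP in the gas phase, came out 6.4 kcal/mol too large. Side by side, the barrier in electronic energy above the separated molecules at ωB97M-V/def2-TZVP//B3LYP-D3(BJ)/def2-SVP in the gas phase of the trifluoromethyl member lies 1.4 kcal/mol below that of the methoxy member.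

What do the two transition states look like? Charges are IAO charges and bond orders are Wiberg bond orders in the IAO basis, at B3LYP-D3(BJ)/def2-SVP. The transition state is early in both members. The two members are about the same in the mean share of their change in bond order that the two forming bonds have made and the charge on C3, all at the transition state.

The group stands on C9. The bond to ask about now is the one that C9 makes to C1, set against its partner bond at the opposite end of the diene. At the transition state of the trifluoromethyl member, C9-C1 is further along than C6-C3, and at the transition state of the methoxy member, C6-C3 is less advanced than C9-C1. As for how evenly the two new bonds form, the synchronicity at the transition state of the methoxy member, 0.77, is larger than that at the transition state of the trifluoromethyl member, 0.70.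

Then the charges on the carbons that take up the new bonds, beginning with the carbon that holds the group. The charge on C9 at the transition state of the trifluoromethyl member, -0.16 e, is more negative than that at the transition state of the methoxy member, 0.11 e. At the other end of that bond, the charge on C1 at the transition state of the trifluoromethyl member, -0.24 e, is more positive than that at the transition state of the methoxy member, -0.27 e. At the opposite diene end, the charge on C6 at the transition state of the methoxy member, -0.28 e, is more negative than that at the transition state of the trifluoromethyl member, -0.25 e.

The step ends at the ring products, `C[C@]1(C=O)CC=C[C@H](C(F)(F)F)C1` and `CO[C@H]1C=CC[C@](C)(C=O)C1`. Between the two sides of each reaction, the reaction energy in electronic energy between the separate, relaxed molecules of the two sides at ωB97M-V/def2-TZVP//B3LYP-D3(BJ)/def2-SVP in the gas phase for the trifluoromethyl member, -45.4 kcal/mol, is lower than that for the methoxy member, -38.1 kcal/mol.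

A second pair of barriers belongs here: the barrier in electronic energy above the separated molecules at B3LYP-D3(BJ)/def2-SVP in the gas phase for the trifluoromethyl member, 12.8 kcal/mol, is lower than that for the methoxy member, 15.1 kcal/mol.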